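Student: If I quote a barrier for the shift of the formyl group in `N=C=C(N)C(O)C=O`, how much does the number depend on the level it comes from?

Tutor: Let us look at the molecule before any number. In the labelled drawing `N=[C:2]=[C:7](N)[CH:9](O)[CH:1]=O`, C9 carries a hydroxyl group, a hydrogen and the formyl carbon C1. Its other neighbour is C7, which bears an amino group and is drawn with a double bond to C2. C2 in turn is doubly bonded to an imine nitrogen, so C7, C2 and that nitrogen make a cumulated chain.

Now read the product, `[H]/N=[C:2]([CH:1]=O)\[C:7](N)=[CH:9]/O`. The formyl group stands on C2. So C2-C1 forms and C9-C1 breaks, and the formyl carbon moves from one end of the three-carbon unit C9, C7, C2 to the other. As drawn, C7-C9 rises to a double bond, while C7-C2 drops to a single bond. The hydroxyl group stays on C9 and the amino group on C7 throughout. At the saddle point the reacting atoms C1, C9, C7 and C2 form a ring of four atoms.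

That much comes from the structures. What they leave open are three questions. How high is the barrier for this migration? What part of it belongs to the dispersion term? And what does a different level give on the same optimised saddle point and minima?

First the convention: the level is B3LYP-D3(BJ)/def2-SVP in the gas phase and the energies are given in electronic energy, unless something else is named; a barrier is counted from the minimum at the reactant end of the path.

For the height of the climb, the barrier in electronic energy above the minimum at the reactant end of the path in the gas phase, always with the saddle point and the minima on both sides as optimised at B3LYP-D3(BJ)/def2-SVP, comes to 48.1 kcal/mol at B3LYP-D3(BJ)/def2-SVP, 48.5 kcal/mol at B3LYP/def2-SVP and 49.3 kcal/mol at M06-2X/def2-TZVP.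

Two of these levels carry the same name apart from the dispersion term, and for that pair at B3LYP-D3(BJ)/def2-SVP, in electronic energy, the D3(BJ) dispersion term moves the barrier, counted from the minimum at the reactant end of the path, by 0.4 kcal/mol, which counts as about the same.

The remaining level differs in its name on both sides of the slash, and here in electronic energy in the gas phase, the change from B3LYP-D3(BJ)/def2-SVP to M06-2X/def2-TZVP//B3LYP-D3(BJ)/def2-SVP raises the barrier, counted from the minimum at the reactant end of the path, by 1.2 kcal/mol.

You can put the same question to the energy between the two ends of the path. At the geometry's own level the computation yields a reaction energy in electronic energy between the minima at the two ends of the path at B3LYP-D3(BJ)/def2-SVP in the gas phase that comes to -16.0 kcal/mol.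

With the dispersion term left out, one obtains a reaction energy in electronic energy between the minima at the two ends of the path at B3LYP/def2-SVP//B3LYP-D3(BJ)/def2-SVP in the gas phase that comes to -15.4 kcal/mol.

The last single points on these structures give a reaction energy in electronic energy between the minima at the two ends of the path at M06-2X/def2-TZVP//B3LYP-D3(BJ)/def2-SVP in the gas phase that comes to -12.3 kcal/mol.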